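`c1ccc([C:9]#[N+:1][CH2-:4])cc1.CN(C)C(=O)[C:7]#[CH:8]`

Two bonds have to be made, C9-C7 and C4-C8, and none of the bonds drawn has to break: `c1ccc([C:9]#[N+:1][CH2-:4])cc1.CN(C)C(=O)[C:7]#[CH:8]>>CN(C)C(=O)[C:7]1=[CH:8][CH2:4][N:1]=[C:9]1c1ccccc1`. The step drawn here, read from left to right, is a 1,3-dipolar cycloaddition of a nitrile ylide to an alkyne.

Read the left side atom by atom. In the first reactant C9 bears the phenyl ring and is triply bonded to N1. N1 carries a formal positive charge and is singly bonded to C4, a methylene end with a formal negative charge. The atoms C9, N1 and C4 thus form a chain with carbon at both ends. In the second reactant C7 bears the carbonyl carbon of the dimethylamide group and is triply bonded to C8, which carries one hydrogen.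

Now the right side. C4 is tied to C8 and C9 to C7, so the chain and the two alkyne carbons close up. The product as drawn holds a five-membered ring, with the phenyl ring and the dimethylamide group on neighbouring ring carbons. The formal charges of the left side are gone. C7-C8 and C9-N1 are each drawn triple on the left and double on the right.

Now to the path itself: energies are given in electronic energy at B3LYP-D3(BJ)/def2-SVP in the gas phase, unless something else is named, and a barrier is counted from the complex of the two partners. In what follows, the bond orders are of Wiberg's kind, in the IAO basis. Along the computed path, take the pairs C9 with C7 and C4 with C8: 3% into the stretch of the path in which the bonds change, the electronic energy at B3LYP-D3(BJ)/def2-SVP in the gas phase stands at 2.3 kcal/mol above the complex of the two partners; C9-C7 is 2.73 Å long (bond order 0.05), C4-C8 is 2.86 Å long (0.07).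

Where does the transition state lie? The transition state lies at 28% of the stretch of the path in which the bonds change.

What do the two pairs of atoms look like there? 28% into the stretch of the path in which the bonds change, the electronic energy at B3LYP-D3(BJ)/def2-SVP in the gas phase stands at 4.8 kcal/mol above the complex of the two partners; C9-C7 is 2.52 Å long (bond order 0.15), C4-C8 is 2.45 Å long (0.22).

How high is that climb? The computed climb comes out as a 4.8 kcal/mol barrier in electronic energy above the complex of the two partners at B3LYP-D3(BJ)/def2-SVP in the gas phase. Beside it stands a 6.8 kcal/mol barrier in electronic energy above the complex of the two partners at ωB97M-V/def2-TZVP//B3LYP-D3(BJ)/def2-SVP in the gas phase.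

By bond order, how far along is this transition state? The two forming bonds have made 18% of their change in bond order at the transition state, on average: by that measure (under 40% early, over 60% late) it is early; where it lies on the way, in per cent of the stretch, is another measure. As for its form, the path has a single stage.

Then look again at C9-C7 and C4-C8: 99% into the stretch of the path in which the bonds change, the electronic energy at B3LYP-D3(BJ)/def2-SVP in the gas phase stands at 70.3 kcal/mol below the complex of the two partners; C9-C7 is 1.65 Å long (bond order 0.96), C4-C8 is 1.53 Å long (1.01).

The point at 99% of that stretch is not the path's end: its energy stands 16.3 kcal/mol above the minimum at the product end of the path. For the step as drawn, the calculation finds a reaction energy in electronic energy between the minima at the two ends of the path at B3LYP-D3(BJ)/def2-SVP in the gas phase that comes to -86.6 kcal/mol.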